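I start with the ring of atoms in which the bonds change, and the drawn step is what I need to find it: `FC(F)(F)[C:3]([CH:7]=[CH2:9])=[CH2:4].O=[N+]([O-])/[CH:6]=[CH:8]/C(F)(F)F>>O=[N+]([O-])[C@H:6]1[CH2:9][CH:7]=[C:3](C(F)(F)F)[CH2:4][C@@H:8]1C(F)(F)F`. The step drawn here, read from left to right, is a Diels-Alder reaction. At the saddle point the reacting atoms form a ring of six atoms: C3, C4, C8, C6, C9 and C7. Its shape there is exo, with the nitro group as the reference group.

I sort the atoms by origin. C3, C4, C7 and C9 come from `[CH2:9]=[CH:7][C:3](=[CH2:4])C(F)(F)F`. C6 and C8 come from `O=[N+]([O-])/[CH:6]=[CH:8]/C(F)(F)F`. C3 carries a trifluoromethyl group. C6 carries the nitro group. C8 carries the other trifluoromethyl group.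

Now the bonds. C9-C6 forms. C4-C8 forms. These are the two new bonds, and they close the ring of the product. C7-C3 rises to a double bond. C9-C7 drops to a single bond. C3-C4 drops to a single bond, and C6-C8 does too.

That settles the connections. The energies are still open. How high is the barrier of this step? How far does that number differ from level to level? What does the reaction energy come to at each level?

I fix the ground first. The saddle point and the minima on both sides were optimised at B3LYP-D3(BJ)/def2-SVP in gas phase. Every other level is a single point on those geometries. Here the level is B3LYP-D3(BJ)/def2-SVP in the gas phase, energies are told in electronic energy and a barrier is measured from the separated molecules, save where something else is named.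

I begin at the level of the geometries. For this saddle point the calculation gives a barrier of 4.7 kcal/mol above the separated molecules, in electronic energy at B3LYP-D3(BJ)/def2-SVP in the gas phase. The step as a whole comes with a reaction energy that comes to -56.6 kcal/mol between the separate, relaxed molecules of the two sides, in electronic energy at B3LYP-D3(BJ)/def2-SVP in the gas phase.

Next I take the dispersion term away and keep the basis set. That brings me to B3LYP/def2-SVP. This single point yields a barrier of 15.4 kcal/mol above the separated molecules, in electronic energy at B3LYP/def2-SVP//B3LYP-D3(BJ)/def2-SVP in the gas phase. The step as a whole now comes with a reaction energy that comes to -48.1 kcal/mol between the separate, relaxed molecules of the two sides, in electronic energy at B3LYP/def2-SVP//B3LYP-D3(BJ)/def2-SVP in the gas phase. At B3LYP-D3(BJ)/def2-SVP, in electronic energy, the D3(BJ) dispersion term lowers the barrier, counted from the separated molecules, by 10.7 kcal/mol.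

I turn to M06-2X/6-31G(d). Here the saddle point lies at a barrier of 6.8 kcal/mol above the separated molecules, in electronic energy at M06-2X/6-31G(d)//B3LYP-D3(BJ)/def2-SVP in the gas phase. For the step as a whole I note a reaction energy that comes to -61.9 kcal/mol between the separate, relaxed molecules of the two sides, in electronic energy at M06-2X/6-31G(d)//B3LYP-D3(BJ)/def2-SVP in the gas phase. In electronic energy in the gas phase, the change from B3LYP-D3(BJ)/def2-SVP to M06-2X/6-31G(d)//B3LYP-D3(BJ)/def2-SVP raises the barrier, counted from the separated molecules, by 2.1 kcal/mol.

One level remains, ωB97X-D/6-311+G(d,p). Its single point yields a barrier of 12.1 kcal/mol above the separated molecules, in electronic energy at ωB97X-D/6-311+G(d,p)//B3LYP-D3(BJ)/def2-SVP in the gas phase. The step as a whole comes with a reaction energy that comes to -58.4 kcal/mol between the separate, relaxed molecules of the two sides, in electronic energy at ωB97X-D/6-311+G(d,p)//B3LYP-D3(BJ)/def2-SVP in the gas phase. In electronic energy in the gas phase, the change from B3LYP-D3(BJ)/def2-SVP to ωB97X-D/6-311+G(d,p)//B3LYP-D3(BJ)/def2-SVP raises the barrier, counted from the separated molecules, by 7.4 kcal/mol.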